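Student: When people quote "the barrier" of this reaction, which number do they mean?

Tutor: Let us look at the drawing before any number: `CS(=O)(=O)[N:4]=[N+:3]=[N-:7].CCO[C:2](C)=[CH2:5]>>CCO[C@@:2]1(C)[N:7]=[N:3][N:4](S(C)(=O)=O)[CH2:5]1`. N4 carries a methylsulfonyl group and stands at one end of the three-nitrogen chain, with N3 in the middle and N7 bare at the other end. On the alkene, C2 carries an ethoxy group and a methyl group, while C5 is a methylene end. Two bonds form, N4-C5 and N7-C2, and a ring of five atoms closes, made up of C2, N7, N3, N4 and C5. N4-N3 drops to a single bond, and C5-C2 drops to a single bond as well. The step drawn here, read from left to right, is a 1,3-dipolar cycloaddition of an azide to an alkene.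

This step passes over one saddle point. How high does that point stand? Does its height stay the same when the kind of energy changes? And where does the count begin? We need a convention before we can answer: unless something else is named, barriers are counted from the separated molecules and given in electronic energy, in the gas phase, at ωB97M-V/def2-TZVP//B3LYP-D3(BJ)/def2-SVP.

On that footing the step has a barrier of 26.4 kcal/mol at ωB97M-V/def2-TZVP//B3LYP-D3(BJ)/def2-SVP in the gas phase, in electronic energy, above the separated molecules. Now let us go through the kinds of energy one at a time. Zero-point energy comes in next, and the step shows a barrier of 27.4 kcal/mol at ωB97M-V/def2-TZVP//B3LYP-D3(BJ)/def2-SVP in the gas phase, in electronic energy with zero-point energy, above the separated molecules. For the enthalpy, the calculation has a barrier of 26.8 kcal/mol at ωB97M-V/def2-TZVP//B3LYP-D3(BJ)/def2-SVP in the gas phase, in enthalpy, above the separated molecules. Free energy is the next kind, and here the step has a barrier of 41.0 kcal/mol at ωB97M-V/def2-TZVP//B3LYP-D3(BJ)/def2-SVP in the gas phase, in free energy (harmonic, 1 atm), above the separated molecules. The same comparison can be made at the level of the geometry: the barrier, counted from the separated molecules, rises by 14.6 kcal/mol when free energy (harmonic, 1 atm) takes the place of electronic energy at B3LYP-D3(BJ)/def2-SVP in the gas phase.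

The soft vibrations can be handled another way. Grimme's treatment gives each vibration an entropy between that of a harmonic oscillator and that of a free rotor, the softer the vibration the closer to the rotor, while zero-point energy and enthalpy stay harmonic. With that treatment the step shows a barrier of 41.5 kcal/mol at ωB97M-V/def2-TZVP//B3LYP-D3(BJ)/def2-SVP in the gas phase, in free energy (low modes after Grimme, 1 atm), above the separated molecules.

The standard state is the remaining choice on this list. The harmonic treatment then gives a barrier of 39.1 kcal/mol at ωB97M-V/def2-TZVP//B3LYP-D3(BJ)/def2-SVP in the gas phase, in free energy (harmonic, 1 M), above the separated molecules. Grimme's treatment gives a barrier of 39.6 kcal/mol at ωB97M-V/def2-TZVP//B3LYP-D3(BJ)/def2-SVP in the gas phase, in free energy (low modes after Grimme, 1 M), above the separated molecules.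

Up to here every count began at the separated molecules. The two partners also form a complex, and that minimum at the reactant end of the path is a starting point of its own. How far apart do the two zeros lie? Counted from the complex of the two partners the barrier in electronic energy at B3LYP-D3(BJ)/def2-SVP in the gas phase is 7.7 kcal/mol higher than counted from the separated molecules. Keep basis-set superposition in mind: with a double-zeta basis, partners that sit close use each other's basis functions, so the complex and the saddle point both come out a few kcal/mol too low relative to the separated molecules.

Now take the complex as the zero and return to the kinds of energy. In electronic energy the step has a barrier of 29.6 kcal/mol at ωB97M-V/def2-TZVP//B3LYP-D3(BJ)/def2-SVP in the gas phase, in electronic energy, above the complex of the two partners. With Grimme's treatment the same saddle point shows a barrier of 31.3 kcal/mol at ωB97M-V/def2-TZVP//B3LYP-D3(BJ)/def2-SVP in the gas phase, in free energy (low modes after Grimme, 1 atm), above the complex of the two partners.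

Where does the step lead? The path ends with a reaction energy of -23.8 kcal/mol at ωB97M-V/def2-TZVP//B3LYP-D3(BJ)/def2-SVP in the gas phase, in electronic energy, between the minima at the two ends of the path. The calculation also has a reaction energy of -15.9 kcal/mol at B3LYP-D3(BJ)/def2-SVP in the gas phase, in electronic energy, between the minima at the two ends of the path.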